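Look at the two rings on the board, `O=[S:7]1(=O)[CH2:2][C:6](OC(F)(F)F)=[C:1](C(F)(F)F)[CH2:3]1` and `O=[S:7]1(=O)[CH2:2][C:6](Br)=[C:1](C(F)(F)F)[CH2:3]1`. Each ring has five atoms. S7 carries two oxygens and is bonded to two methylene carbons, C2 and C3. C2 is bonded to C6, C3 is bonded to C1, and C1 and C6 share the double bond as drawn. C1 bears a trifluoromethyl group in both members.

What differs? Only the group on C6: a trifluoromethoxy group in one member, a bromine in the other.

Which bonds change? With labels, the trifluoromethoxy case runs `O=[S:7]1(=O)[CH2:2][C:6](OC(F)(F)F)=[C:1](C(F)(F)F)[CH2:3]1>>O=[S:7]=O.FC(F)(F)O[C:6](=[CH2:2])[C:1](C(F)(F)F)=[CH2:3]`. C2-S7 and C3-S7 break, and sulfur dioxide leaves. C2-C6 and C1-C3 rise to double bonds, and C6-C1 drops to a single bond. The varied group therefore sits on a reacting atom, and that atom is bonded to C2, one of the two carbons that part from S7.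

What would you guess from this alone? The forecaster reasoned that the sulfur would pull electron density away and that C1 and C6 would take on some cationic character. It expected a lone-pair donor on C6 to stabilise that. It judged that the oxygen of the trifluoromethoxy group would donate better than bromine, even with its own fluorines damping it. The forecaster argued that the trifluoromethoxy group beside the trifluoromethyl group should raise the energy of the reactant more than bromine does. It reasoned that this would ease once C6-C1 became single and free to twist. The forecaster concluded that the trifluoromethoxy member would have the lower barrier, and it put a figure on the gap.

Before any number, fix the convention: energies are given in electronic energy at ωB97M-V/def2-TZVP//B3LYP-D3(BJ)/def2-SVP in the gas phase, unless something else is named, and a barrier is counted from the reactant at its lowest located minimum. The blind forecast that the trifluoromethoxy member would have the lower barrier holds: the barrier in electronic energy above the reactant at its lowest located minimum at ωB97M-V/def2-TZVP//B3LYP-D3(BJ)/def2-SVP in the gas phase for the bromo member, 34.6 kcal/mol, is higher than that for the trifluoromethoxy member, 33.2 kcal/mol. On the size of the gap, the blind forecast of 1.5 kcal/mol for the gap by which the trifluoromethoxy member would lie below the other, both barriers taken in electronic energy above the reactant at its lowest located minimum at ωB97M-V/def2-TZVP//B3LYP-D3(BJ)/def2-SVP in the gas phase, came out 0.1 kcal/mol too large, which counts as a hit. Member against member, the barrier in electronic energy above the reactant at its lowest located minimum at ωB97M-V/def2-TZVP//B3LYP-D3(BJ)/def2-SVP in the gas phase of the bromo member lies 1.4 kcal/mol above that of the trifluoromethoxy member.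

Now open the two transition states and set them side by side. Bond orders are Wiberg bond orders in the IAO basis and charges are IAO charges, at B3LYP-D3(BJ)/def2-SVP. The group stands on C6, and C6 is bonded to C2. The bond to ask about is C2-S7, then C3-S7.

How far have these bonds come, and what charges do you find on the atoms that part? The two members are about the same in the mean share of their change in bond order that the two breaking bonds have made, the charge on C2, the charge on C3 and the charge on S7, all at the transition state. Where on the path do the two saddle points stand? The transition state is central in both members.

Take the trifluoromethoxy member on its own: at the transition state of the trifluoromethoxy member, C3-S7 and C2-S7 are about equally far along. How evenly do the two members change their bonds? The synchronicity at the transition state of the bromo member, 0.87, is smaller than that at the transition state of the trifluoromethoxy member, 0.96.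

Where does the step end, once sulfur dioxide and the diene have separated? The reaction energy in electronic energy between the separate, relaxed molecules of the two sides at ωB97M-V/def2-TZVP//B3LYP-D3(BJ)/def2-SVP in the gas phase for the trifluoromethoxy member, 12.8 kcal/mol, and that for the bromo member, 13.7 kcal/mol, are about the same.

One last pair of barriers remains, and you can set it beside the first.

The barrier in electronic energy above the reactant at its lowest located minimum at B3LYP-D3(BJ)/def2-SVP in the gas phase for the bromo member, 21.0 kcal/mol, is higher than that for the trifluoromethoxy member, 19.6 kcal/mol.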